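First thought on seeing `C=C(C)[C:1]1=[C:8]([NH2:5])[CH:3]1C`: the forecaster pictured a thermal opening of the three-membered ring that would leave C8 as a divalent carbon. The drawn change is short to state. C3-C8 breaks, and nothing new forms. The product is `C=C(C)/[C:1]([C-:8]=[NH2+:5])=[CH:3]/C`, drawn with a formal negative charge on C8 and a formal positive charge on N5. The isopropenyl group sits on C1, the amino group on C8, a methyl group on C3.

The forecaster reasoned that the amino group on C8 would decide the height of the barrier. It reasoned that the nitrogen lone pair should feed the orbital emptying on C8 already along the path. The isopropenyl group on C1 was expected to extend the new conjugated system, so both groups should pull the product and the transition state down in energy. The forecaster thought that opening the small ring would add driving force. Against that, it reasoned that a sigma bond would have to stretch a good way, that the nitrogen would have to turn into conjugation with C8, and that C3 would have to rehybridize. On the geometry, the forecaster argued that a stabilized product should let the saddle point come before full separation of C3 and C8. The forecaster pictured the other ring bonds partly adjusted at that point, so it expected a transition state midway between the two ends.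

Now the calculation, geometry before energy. The ring bond starts with a C3-C8 distance of 1.49 Å at the reactant end of the path, and the calculation gives a C3-C8 distance of 1.94 Å at the transition state. A note on definitions for later: charges are IAO charges and bond orders are Wiberg bond orders in the IAO basis, at B3LYP-D3(BJ)/def2-SVP. At the saddle point the calculation finds C3-C8 with a bond order of 0.51 at the transition state and C3-C1 with a bond order of 1.30. Around the carbon that is left divalent it finds C1-C8 with a bond order of 1.45 and C8-N5 with a bond order of 1.38. As a measure of progress, C3-C8 stands at 50% of its change in bond order. On the sequence, along the path the bonds change in one stage. For the charge on the carbene carbon the calculation gives a charge of 0.11 e on C8 at the reactant end of the path and then a charge of -0.08 e on C8 at the transition state. The methyl-bearing carbon has a charge of -0.10 e on C3 at the reactant end of the path and a charge of -0.08 e on C3 at the transition state.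

Convention for the energies: unless something else is named, an energy here is an electronic energy at ωB97M-V/def2-TZVP on geometries from B3LYP-D3(BJ)/def2-SVP in the gas phase, and a barrier is counted from the minimum at the reactant end of the path. The calculation gives a barrier of 25.3 kcal/mol in electronic energy above the minimum at the reactant end of the path at ωB97M-V/def2-TZVP//B3LYP-D3(BJ)/def2-SVP in the gas phase. From end to end it gives a reaction energy of 3.8 kcal/mol in electronic energy between the minima at the two ends of the path at ωB97M-V/def2-TZVP//B3LYP-D3(BJ)/def2-SVP in the gas phase.

Verdicts, item by item. On the length of the breaking bond: the blind forecast of 2.00 Å for C3-C8 at the transition state came out 0.06 Å too long, which counts as a hit. On where the saddle point lies: the blind forecast that the transition state would be central holds: the saddle point is central. On the height of the climb: the blind forecast of 22.0 kcal/mol for the barrier in electronic energy above the minimum at the reactant end of the path at ωB97M-V/def2-TZVP//B3LYP-D3(BJ)/def2-SVP in the gas phase came out 3.3 kcal/mol too low.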